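The reactant `C[CH:7]([OH:8])[CH:6](O)[C:9](N)=O` carries a methyl group and a hydroxyl group on C7. Next to it, C6 carries a second hydroxyl group and the amide carbon C9, which itself holds an amino group and a carbonyl oxygen. O8 is the oxygen of the hydroxyl group on C7.

What has to happen to reach `C/C=C/O` and `NC(=O)O`? In the labelled reaction `C[CH:7]([OH:8])[CH:6](O)[C:9](N)=O>>C/[CH:7]=[CH:6]/O.N[C:9](=O)[OH:8]`, the bond C9-O8 forms. C6-C9 breaks, and C7-O8 breaks as well. C6-C7 rises to a double bond. The hydroxyl group leaves C7 as a whole and ends on the amide carbon, while the other hydroxyl group stays on C6 and becomes part of the enol.

Which atoms take part at the saddle point? They are C6, C7, O8 and C9, and at the transition state these reacting atoms form a ring of four atoms. The saddle point and the minima on both sides of it were optimised at B3LYP-D3(BJ)/def2-SVP in the gas phase.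

How high is the barrier of such an exchange, and how does the number depend on the level that is named with it? A convention comes ahead of any energy: barriers are counted from the minimum at the reactant end of the path; unless something else is named they are given in electronic energy, in the gas phase, at B3LYP-D3(BJ)/def2-SVP. For the geometry's own level the calculation finds a barrier of 67.1 kcal/mol in electronic energy above the minimum at the reactant end of the path at B3LYP-D3(BJ)/def2-SVP in the gas phase. The two ends of the path are separated by a reaction energy of -5.1 kcal/mol in electronic energy between the minima at the two ends of the path at B3LYP-D3(BJ)/def2-SVP in the gas phase.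

What does the dispersion term contribute? With that term left out, a single point yields a barrier of 67.3 kcal/mol in electronic energy above the minimum at the reactant end of the path at B3LYP/def2-SVP//B3LYP-D3(BJ)/def2-SVP in the gas phase. Put as a shift, at B3LYP-D3(BJ)/def2-SVP, in electronic energy, the D3(BJ) dispersion term moves the barrier, counted from the minimum at the reactant end of the path, by 0.2 kcal/mol, which counts as about the same. The reaction energy has its own entry here, a reaction energy of -8.4 kcal/mol in electronic energy between the minima at the two ends of the path at B3LYP/def2-SVP//B3LYP-D3(BJ)/def2-SVP in the gas phase.

What does the next level in the series say about the same structures? The single points there come to a barrier of 71.2 kcal/mol in electronic energy above the minimum at the reactant end of the path at M06-2X/def2-TZVP//B3LYP-D3(BJ)/def2-SVP in the gas phase. As for the shift, set against B3LYP-D3(BJ)/def2-SVP, M06-2X/def2-TZVP//B3LYP-D3(BJ)/def2-SVP raises the barrier, counted from the minimum at the reactant end of the path, by 4.2 kcal/mol, both in electronic energy in the gas phase. For the two ends of the path the computed value is a reaction energy of -1.1 kcal/mol in electronic energy between the minima at the two ends of the path at M06-2X/def2-TZVP//B3LYP-D3(BJ)/def2-SVP in the gas phase.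

And the remaining level? Its single points lead to a barrier of 68.2 kcal/mol in electronic energy above the minimum at the reactant end of the path at ωB97M-V/def2-TZVP//B3LYP-D3(BJ)/def2-SVP in the gas phase, and along with it to a reaction energy of -1.1 kcal/mol in electronic energy between the minima at the two ends of the path at ωB97M-V/def2-TZVP//B3LYP-D3(BJ)/def2-SVP in the gas phase. As for its distance from the starting number, set against B3LYP-D3(BJ)/def2-SVP, ωB97M-V/def2-TZVP//B3LYP-D3(BJ)/def2-SVP raises the barrier, counted from the minimum at the reactant end of the path, by 1.2 kcal/mol, both in electronic energy in the gas phase.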